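In `[CH2:1]=[S+:2][O-:3].FC(F)(F)[C:6]1=[CH:5]CCC1>>FC(F)(F)[C@:6]12CCC[C@H:5]1[O:3][S:2][CH2:1]2` the new bonds to be made are C1-C6 and O3-C5, C1-S2 drops to a single bond, and C6-C5 drops to a single bond. The step drawn here, read from left to right, is a 1,3-dipolar cycloaddition of a sulfine (a thiocarbonyl oxide) to an alkene. The ring that holds the reacting double bond sits under the dipole's middle atom, and the group on that ring's reacting carbon points away from that atom. The left side holds two molecules. The sulfine `[CH2:1]=[S+:2][O-:3]` is a chain of three heavy atoms: the methylene end C1 is double-bonded to S2, and O3 is singly bonded to S2. S2 bears a formal positive charge and O3 a formal negative charge. The alkene `FC(F)(F)[C:6]1=[CH:5]CCC1` is a cyclopentene whose double bond joins C5 and C6. C6 carries the trifluoromethyl group and no hydrogen, while C5 carries one hydrogen. The right side holds one molecule, the bicycle `FC(F)(F)[C@:6]12CCC[C@H:5]1[O:3][S:2][CH2:1]2`, which bears no formal charges. Its new ring contains five atoms, C1, S2, O3, C5 and C6, and it is fused to the five-membered carbon ring at C5 and C6. In this product, C6 has four carbon neighbours: C1, C5, the carbon of the trifluoromethyl group and a ring methylene. C5 has O3, one hydrogen, C6 and a ring methylene as neighbours. Both C5 and C6 are drawn as stereocentres. Electronic energies in the gas phase are used throughout; each reaction energy is taken between the separate, relaxed molecules of the two sides; one set of geometries, optimised at B3LYP-D3(BJ)/def2-SVP, serves both levels. This step's reaction energy is -47.7 kcal/mol at B3LYP-D3(BJ)/def2-SVP and -38.4 kcal/mol at ωB97M-V/def2-TZVP; that is a shift of +9.3 kcal/mol. Within the class, over 512 counted steps, shifts run from +6.5 kcal/mol to +9.6 kcal/mol in eight cases of ten, with a median of +8.1 kcal/mol; not among those counted, this step lies inside that span. As to a further step of the class, the reaction energy at ωB97M-V/def2-TZVP is estimated as the one at B3LYP-D3(BJ)/def2-SVP plus 8.1 kcal/mol, give or take 1.6 kcal/mol, that span's farthest reach from its median; it is the shift's spread that the margin measures: how near either level comes to the true value is another matter. On this step: -47.7 kcal/mol plus 8.1 kcal/mol gives -39.6 kcal/mol; at ωB97M-V/def2-TZVP the calculation gives -38.4 kcal/mol, 1.2 kcal/mol away, inside the margin.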